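Question: for the step `O=[C:2](/[CH:6]=[CH:5]\[N:1]=[CH2:8])[CH2:3]O>>O=[C-:2]/[CH:6]=[CH:5]\[N+:1](=[CH2:8])[CH2:3]O`, which bonds change, in what sequence, where does the transition state lie, and how high is the barrier?

Start with the structures as drawn. In the reactant `O=[C:2](/[CH:6]=[CH:5]\[N:1]=[CH2:8])[CH2:3]O` the carbon C3 is a methylene group that bears a hydroxyl group and is bonded to the carbonyl carbon C2. C2 carries its oxygen and is joined to C6. C6 and C5 share a double bond, and C5 is bonded to the imine nitrogen N1, which in turn is doubly bonded to the terminal methylene carbon C8. In the product `O=[C-:2]/[CH:6]=[CH:5]\[N+:1](=[CH2:8])[CH2:3]O` the hydroxymethyl group sits on nitrogen. The bond C3-N1 forms and the bond C3-C2 breaks. As drawn, N1 then carries a positive formal charge and C2 a negative one. The reacting atoms C3, C2, C6, C5 and N1 make up a ring of five atoms at the transition state.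

What would one expect from these structures alone? The forecaster pictured a single cyclic transition state with C3 bridging C2 and N1, and it expected no intermediate. The forecaster reasoned that a product with separated charges should lie high above the reactant in the absence of a solvent, so that the transition state should be late. The forecaster argued that a migrating alkyl carbon would have to loosen its old bond before engaging the new partner, so the breaking of C3-C2 was expected to come before the making of C3-N1. The forecaster thought that the hydroxyl group on C3 would give the bridging carbon no help, which is probably mistaken, since an oxygen lone pair can stabilise an adjacent electron-poor carbon. The barrier was expected to be very high, since the forecaster assumed both a costly product and an awkward bridging geometry.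

Now the path itself, from the reactant end onward. Two conventions come in here: unless something else is named, an energy here is an electronic energy at B3LYP-D3(BJ)/def2-SVP in the gas phase, and a barrier is counted from the minimum at the reactant end of the path, and bond orders are Wiberg bond orders in the IAO basis.

Look at the two bonds to C3 near the start of the stretch: 2% into the stretch of the path in which the bonds change, the electronic energy at B3LYP-D3(BJ)/def2-SVP in the gas phase stands at 27.0 kcal/mol above the minimum at the reactant end of the path; C3-N1 is 2.57 Å long (bond order 0.02), C3-C2 is 1.72 Å long (0.86). What remains to be seen is where C3 stands once it has crossed to nitrogen. Near the product end, 99% into that stretch the energy stands at 46.5 kcal/mol; C3-N1 is 1.61 Å long (bond order 0.83), C3-C2 is 2.92 Å long (0.01).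

The number of stages comes next: the blind forecast that the path would run in one stage holds: the path has a single stage. On the sequence of the two bonds to C3, the forecast that C3-C2 would change before C3-N1 along the path holds: along the path C3-C2 changes before C3-N1. The forecast that the transition state would be late does not hold: judged by how far the bond changes have come, the transition state is central.

That leaves the height of the saddle point. The path's top corresponds to a barrier of 69.4 kcal/mol in electronic energy above the minimum at the reactant end of the path at B3LYP-D3(BJ)/def2-SVP in the gas phase. A single-point energy on the same geometries yields a barrier of 81.5 kcal/mol in electronic energy above the minimum at the reactant end of the path at ωB97M-V/def2-TZVP//B3LYP-D3(BJ)/def2-SVP in the gas phase. For the height, the blind forecast of 60.0 kcal/mol for the barrier in electronic energy above the minimum at the reactant end of the path at B3LYP-D3(BJ)/def2-SVP in the gas phase came out 9.4 kcal/mol too low.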